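`CC(C)[C:2](C)=[C:6]=O.COC[CH:8]=[O:7]`

Bonds to make: C2-C8 forms and C6-O7 forms, and these are the two new single bonds of the reaction. Bonds that lose order: C2-C6 drops to a single bond, and C8-O7 drops to a single bond.

Now the molecules. One is the ketene `CC(=C=O)C(C)C`, with labels `CC(C)[C:2](C)=[C:6]=O`. C6 is its central carbon, double-bonded on one side to the ketene oxygen and on the other to C2. C2 is the end carbon. It carries a methyl group and an isopropyl group and has no hydrogen.

The other is the aldehyde `COCC=O`, with labels `COC[CH:8]=[O:7]`. O7 is its carbonyl oxygen and C8 its carbonyl carbon. C8 carries one hydrogen and a methoxymethyl group, and the ether oxygen of that group stands one carbon away from C8.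

The whole change, as drawn: `CC(C)[C:2](C)=[C:6]=O.COC[CH:8]=[O:7]>>COC[C@@H:8]1[C@@:2](C)(C(C)C)[C:6](=O)[O:7]1`.

The product `COC[C@H]1OC(=O)[C@]1(C)C(C)C` is a four-membered lactone. With labels it reads `COC[C@@H:8]1[C@@:2](C)(C(C)C)[C:6](=O)[O:7]1`. Its ring atoms, in order, are C2, C6, O7 and C8, so the ketene supplies two ring carbons and the aldehyde supplies one ring carbon and the ring oxygen. C6 is now the lactone carbonyl carbon and keeps the ketene oxygen as its carbonyl oxygen, outside the ring. O7 is the ring oxygen, between C6 and C8. C2 is now a quaternary ring carbon, and its methyl and isopropyl groups both stay on it, outside the ring. C8 keeps its hydrogen and its methoxymethyl group, also outside the ring. C2 and C8 are ring neighbours, so these substituents stand on adjacent ring atoms. Both C2 and C8 are stereocentres in the product as drawn.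

32 reactions that we have computed ourselves make up a card of this reaction's class: each, as drawn, a [2+2] cycloaddition of a ketene with a carbonyl compound to a beta-lactone, each with a path that joins its two ends; all of them pair a disubstituted ketene with an aliphatic aldehyde, and vary in the second group, beside methyl, on the ketene's end carbon and in the group on the aldehyde's carbonyl carbon. Energies are electronic energies at ωB97M-V/def2-TZVP//B3LYP-D3(BJ)/def2-SVP in the gas phase; a barrier counts from the separated molecules. The card's median barrier is 22.8 kcal/mol, and eight of ten of its barriers lie between 16.3 kcal/mol and 26.7 kcal/mol. How far such an estimate carries, the members show: left out in turn and given the median of the others, they are missed by 3.5 kcal/mol on the mean; for 25% of them the estimate lies within two kcal/mol. For this reaction the estimate, the median of the other members, is 22.8 kcal/mol. The calculation gives a barrier of 24.2 kcal/mol. That lies inside the span of the card's middle eight tenths. The estimate is 1.4 kcal/mol too low; this miss is smaller than the card's mean error, 3.5 kcal/mol. At the saddle point, for C2-C8 the card's middle eight tenths run from 2.13 Å to 2.56 Å, the card's estimate is 2.35 Å, the calculated length 2.35 Å; for C6-O7 the card's middle eight tenths run from 1.66 Å to 2.14 Å, the card's estimate is 1.85 Å, the calculated length 1.83 Å. Judged by how far the bond changes have come, the transition state is early.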